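The groups at the reacting atoms can be read off the labelled drawing: `C[C:9](/[CH:2]=[N:7]/c1ccc(-c2ncco2)cc1)=[N+:3]=[N-:5]>>C[c:9]1[cH:2][n:7](-c2ccc(-c3ncco3)cc2)[n:5][n:3]1`. The step drawn here, read from left to right, is a ring closure of an alpha-diazoimine to a 1,2,3-triazole. On the left, C9 carries a methyl group and the diazo unit, with N3 as the inner nitrogen, formally positive, and N5 as the outer nitrogen, formally negative. The third partner of C9 is C2, a carbon bearing one hydrogen and joined by a double bond to N7. N7 carries an aryl group: a benzene ring with an oxazole ring at the para position, linked through the oxazole carbon that stands between its nitrogen and its oxygen. The left-hand molecule is an open chain at the reacting atoms, running from N7 through C2 and C9 to N3 and N5. The right-hand molecule is an isomer of it, a neutral triazole with no formal charges. The new bond is N7-N5, which joins the two ends of that chain and closes a five-membered ring. No link between atoms is gone. Drawn with alternating single and double bonds, the product shows three further changes: N7-C2 and C9-N3 each drop to a single bond, and C2-C9 rises to a double bond. In the triazole, the aryl group stands on the ring nitrogen N7, the methyl group stands on the ring carbon C9, and C2 holds the one ring hydrogen. N3 and N5 are ring nitrogens with no substituent. All energies are electronic energies in the gas phase; by reaction energy is meant the difference between the minima at the two ends of the path; the geometries come from B3LYP-D3(BJ)/def2-SVP and stay the same at both levels. From M06-2X/def2-TZVP to ωB97M-V/def2-TZVP this step's reaction energy goes from -23.1 kcal/mol to -25.6 kcal/mol; the shift is -2.5 kcal/mol. Among the 38 steps counted for this class, the median shift is -2.5 kcal/mol and eight of ten fall between -2.6 kcal/mol and -2.3 kcal/mol; this step, one of those counted, lies inside that span. For a further step of this class, the class's rule gives that step's reaction energy at ωB97M-V/def2-TZVP as the one at M06-2X/def2-TZVP less 2.5 kcal/mol, allowing 0.2 kcal/mol, that span's farthest reach from its median; what the margin covers is the shift's spread among the counted steps, not the error of either level. On this step -23.1 kcal/mol less 2.5 kcal/mol gives -25.6 kcal/mol, which is the value computed at ωB97M-V/def2-TZVP to the tenth.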